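Notes to self on a pair of ring fragmentations.

3-pyridyl member: `O=[C:9]1[CH2:5][C@:7](c2ccccc2)(c2cccnc2)[O:1]1>>O=[C:9]=[O:1].c1ccc([C:7](c2cccnc2)=[CH2:5])cc1`

2-fluorophenyl member: `O=[C:9]1[CH2:5][C@:7](c2ccccc2)(c2ccccc2F)[O:1]1>>O=[C:9]=[O:1].Fc1ccccc1[C:7](c1ccccc1)=[CH2:5]`

As drawn, from left to right, either reaction is a loss of carbon dioxide from a beta-lactone ([2+2] cycloreversion to an alkene).

Same in both the 3-pyridyl member and the 2-fluorophenyl member: a four-membered lactone ring with a phenyl group on it. Going round the ring, O1 is bonded to the carbonyl carbon C9, C9 to the methylene carbon C5, C5 to the quaternary carbon C7, and C7 back to O1. Besides its two ring bonds, C7 carries the phenyl group and one further aryl group. C9 carries the carbonyl oxygen, which stays on it throughout.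

Two bonds break in each reaction, C5-C9 and C7-O1. No bond forms between atoms that were unbonded in the ring. Instead, C5-C7 rises to a double bond and O1-C9 rises to a double bond. One molecule becomes two: C9 leaves with O1 and the carbonyl oxygen as carbon dioxide, and the remaining atoms make an alkene with C5 as its methylene end and C7 as its substituted end, still bearing both aryl groups.

The one change is that further aryl group. In the 3-pyridyl member it is a pyridine ring, bonded to C7 through the carbon meta to the ring nitrogen. In the 2-fluorophenyl member it is a benzene ring with fluorine on the carbon next to the point of attachment. Either way the group sits directly on C7, a reacting atom that gives up its bond to O1.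

The two barriers have one kind of zero: the reactant at its lowest located minimum; at 1.0 kcal/mol or less a gap counts as too close to call; every barrier below is an electronic energy at B3LYP-D3(BJ)/def2-SVP; each structure is the one optimised in the gas phase, and the solvent model is laid on it by a single point.

In the gas phase one finds a barrier of 27.5 kcal/mol for the 3-pyridyl member and of 29.7 kcal/mol for the 2-fluorophenyl member: the 3-pyridyl member has the lower one, by 2.2 kcal/mol.

In a conductor-like polarizable continuum model of toluene the calculation gives 24.3 kcal/mol for the 3-pyridyl member and 26.0 kcal/mol for the 2-fluorophenyl member: the 3-pyridyl member has the lower one, by 1.7 kcal/mol.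

The barriers move by -3.2 kcal/mol for the 3-pyridyl member and by -3.7 kcal/mol for the 2-fluorophenyl member between the gas phase and the conductor-like model of toluene; the gap, the 2-fluorophenyl member's barrier less the 3-pyridyl member's, goes from +2.2 kcal/mol to +1.7 kcal/mol: a move of 0.5 kcal/mol.

Over 196 counted pairs, made of 106 reactions of this class, the same change of medium moves a barrier by 2.2 kcal/mol in the median and a pair's gap by 0.8 kcal/mol, sizes without sign; eight of ten gaps move by 1.6 kcal/mol or less; counted over the 151 pairs whose gap is called in the gas phase: the same order in the conductor-like model of toluene in 145, the other order in none, too close to call in 6; this pair is among those counted.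

For a further pair of this class, the gap in the gas phase stands for the gap in the conductor-like model of toluene, give or take 1.6 kcal/mol in eight cases of ten; a barrier by itself moves by 2.2 kcal/mol in the median, at least twice as far as a gap (0.8 kcal/mol); these numbers are on the change of medium alone, not on how true the continuum model is.

This pair's own move of the gap, 0.5 kcal/mol, lies within the 1.6 kcal/mol of eight in ten; the pair's order holds: the 3-pyridyl member has the lower barrier in the gas phase and in the conductor-like model of toluene.

How often such an estimate holds was counted on some computed cases of the class; for further cases it may hold less often.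

Outside that comparison, on the same geometries, the more reliable ωB97M-V/def2-TZVP gives gas-phase barriers of 34.9 kcal/mol for the 3-pyridyl member and 36.8 kcal/mol for the 2-fluorophenyl member.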